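`[N-:4]=[N+:8]=[O:9].Fc1cccc([C:1]#[CH:3])c1`

On the alkyne, C1 carries a benzene ring with a fluorine meta to the triple bond, and C3 carries only a hydrogen. Nitrous oxide is a chain of three atoms, with N4 at one end, N8 in the middle and O9 at the other end. The step as drawn is `[N-:4]=[N+:8]=[O:9].Fc1cccc([C:1]#[CH:3])c1>>Fc1cccc(-[c:1]2[n:4][n:8][o:9][cH:3]2)c1`. As drawn, from left to right, this step is a 1,3-dipolar cycloaddition of nitrous oxide to an alkyne. The new bonds are N4-C1 and O9-C3, and they close a five-membered ring made of C1, N4, N8, O9 and C3.

The forecaster reasoned that nitrous oxide would be a poor partner here. It thought that bending the linear molecule would cost a great deal on the way to the transition state. It reasoned that the compact, low-lying frontier orbitals would interact only weakly with the alkyne. It expected the fluorine to raise the barrier a little. The forecaster expected a clear release of energy from trading two pi bonds for two sigma bonds. The forecaster thought the fragile ring with its weak nitrogen-oxygen bond would damp that release.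

Energies need a common footing: unless something else is named, barriers are counted from the separated molecules and given in electronic energy, in the gas phase, at ωB97M-V/def2-TZVP//B3LYP-D3(BJ)/def2-SVP. The calculation gives a barrier of 29.9 kcal/mol above the separated molecules, in electronic energy at ωB97M-V/def2-TZVP//B3LYP-D3(BJ)/def2-SVP in the gas phase. The blind forecast of 36.0 kcal/mol for the barrier in electronic energy above the separated molecules at ωB97M-V/def2-TZVP//B3LYP-D3(BJ)/def2-SVP in the gas phase lies 6.1 kcal/mol over the calculated value.

From here the kind of energy changes, one at a time. With zero-point energy included, the saddle point sits at a barrier of 30.5 kcal/mol above the separated molecules, in electronic energy with zero-point energy at ωB97M-V/def2-TZVP//B3LYP-D3(BJ)/def2-SVP in the gas phase. Enthalpy gives a barrier of 29.9 kcal/mol above the separated molecules, in enthalpy at ωB97M-V/def2-TZVP//B3LYP-D3(BJ)/def2-SVP in the gas phase. Going over to free energy brings a barrier of 40.7 kcal/mol above the separated molecules, in free energy (harmonic, 1 atm) at ωB97M-V/def2-TZVP//B3LYP-D3(BJ)/def2-SVP in the gas phase. The treatment of low modes after Grimme places each vibration's entropy between that of a harmonic oscillator and that of a free rotor, closer to the rotor the softer the vibration, while zero-point energy and enthalpy stay harmonic. That treatment gives a barrier of 41.5 kcal/mol above the separated molecules, in free energy (low modes after Grimme, 1 atm) at ωB97M-V/def2-TZVP//B3LYP-D3(BJ)/def2-SVP in the gas phase. The standard state comes next, and here the two free energies stand at a barrier of 38.8 kcal/mol above the separated molecules, in free energy (harmonic, 1 M) at ωB97M-V/def2-TZVP//B3LYP-D3(BJ)/def2-SVP in the gas phase and a barrier of 39.6 kcal/mol above the separated molecules, in free energy (low modes after Grimme, 1 M) at ωB97M-V/def2-TZVP//B3LYP-D3(BJ)/def2-SVP in the gas phase.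

The same geometries can be taken through other levels: the barrier in electronic energy above the separated molecules in the gas phase, always with the saddle point and the minima on both sides as optimised at B3LYP-D3(BJ)/def2-SVP, comes to 24.5 kcal/mol at B3LYP-D3(BJ)/def2-SVP, 22.7 kcal/mol at B3LYP-D3(BJ)/6-31G(d), 30.4 kcal/mol at M06-2X/6-311+G(d,p), 27.6 kcal/mol at PBE0-D3(BJ)/def2-TZVP and 29.9 kcal/mol at ωB97M-V/def2-TZVP. Set against B3LYP-D3(BJ)/def2-SVP, B3LYP-D3(BJ)/6-31G(d)//B3LYP-D3(BJ)/def2-SVP lowers the barrier, counted from the separated molecules, by 1.8 kcal/mol; both barriers are in electronic energy in the gas phase. Set against B3LYP-D3(BJ)/def2-SVP, PBE0-D3(BJ)/def2-TZVP//B3LYP-D3(BJ)/def2-SVP raises the barrier, counted from the separated molecules, by 3.1 kcal/mol; both barriers are in electronic energy in the gas phase. Set against B3LYP-D3(BJ)/def2-SVP, M06-2X/6-311+G(d,p)//B3LYP-D3(BJ)/def2-SVP raises the barrier, counted from the separated molecules, by 5.9 kcal/mol; both barriers are in electronic energy in the gas phase.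

The step ends with a reaction energy of -42.6 kcal/mol between the minima at the two ends of the path, in electronic energy at ωB97M-V/def2-TZVP//B3LYP-D3(BJ)/def2-SVP in the gas phase. The same path carries a reaction energy of -40.7 kcal/mol between the minima at the two ends of the path, in electronic energy at B3LYP-D3(BJ)/def2-SVP in the gas phase. The step also has a reaction energy of -45.0 kcal/mol between the separate, relaxed molecules of the two sides, in electronic energy at ωB97M-V/def2-TZVP//B3LYP-D3(BJ)/def2-SVP in the gas phase. The blind forecast of -30.0 kcal/mol for the reaction energy in electronic energy between the separate, relaxed molecules of the two sides at ωB97M-V/def2-TZVP//B3LYP-D3(BJ)/def2-SVP in the gas phase lies 15.0 kcal/mol over the calculated value.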